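The ring of atoms in which the bonds change, in `C=CC[N:1]=[N+:7]=[N-:8].c1coc([C:2]#[CH:5])n1>>C=CC[n:1]1[n:7][n:8][c:2](-c2ncco2)[cH:5]1`, is a ring of five at the saddle point: N1, N7, N8, C2 and C5. The step drawn here, read from left to right, is a 1,3-dipolar cycloaddition of an azide to an alkyne.

The azide partner is allyl azide, `C=CC[N:1]=[N+:7]=[N-:8]`. Its three nitrogens stand in a row: N1 carries the allyl group, N7 is the middle nitrogen with a formal plus charge, and N8 is the end nitrogen with a formal minus charge. N1-N7 and N7-N8 are both drawn as double bonds. N7 and N8 carry no other group. On N1 sits a methylene carbon, and that carbon carries a vinyl group, whose carbon-carbon double bond stands outside the bonds that change.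

The alkyne partner is `[CH:5]#[C:2]c1ncco1`, an oxazole ring with an ethynyl group. The ring has five atoms, one oxygen, one nitrogen and three carbons, and the ethynyl group sits on the ring carbon between the oxygen and the nitrogen. Within the alkyne, C2 is the carbon bonded to that ring carbon, and C5 is the end carbon, which bears one hydrogen. C5-C2 is the triple bond.

Two bonds form in this step. N1-C5 joins the allyl-bearing nitrogen of the azide to the hydrogen-bearing end of the alkyne. N8-C2 joins the end nitrogen of the azide to the alkyne carbon that bears the oxazole ring. Nothing breaks: N1-N7, N7-N8 and C5-C2 stay in place between the same atoms.

The product is `C=CC[n:1]1[cH:5][c:2](-c2ncco2)[n:8][n:7]1`, with a new five-membered ring of three nitrogens and two carbons, in which N1 bears the allyl group, C2 the oxazole ring and C5 its hydrogen, while N7 and N8 carry nothing beyond their ring bonds.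

B3LYP-D3(BJ)/def2-SVP for energies, geometries and harmonic frequencies alike, ideal gases at 298.15 K and 1 atm each; in this class two molecules meet at the saddle point, and barriers count from the separated molecules. From electronic to Gibbs free energy a barrier adds three changes: zero-point energy, thermal enthalpy, and entropy times minus the temperature. The barrier goes from 13.0 kcal/mol in electronic energy to 25.6 kcal/mol in free energy: by +12.6 kcal/mol. The entropy term alone comes to +12.4 kcal/mol: at the saddle point two molecules move as one unit, and free motion has turned into vibration. 132 reactions of the class are counted: their median correction is +12.4 kcal/mol, and four of five run from +11.5 kcal/mol to +14.1 kcal/mol; here it lies inside that range. For a further reaction of the class: its electronic barrier plus 12.4 kcal/mol, margin 1.7 kcal/mol: enough in at least four of five counted reactions. This reaction's own sum, 25.4 kcal/mol, misses the computed 25.6 kcal/mol by 0.2 kcal/mol: inside the margin.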